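Which groups sit on the reacting atoms in `CC(=O)[N-:4][N+:2](C)=[CH2:7].N#CC[CH:1]=[CH2:9]>>CC(=O)[N:4]1[N:2](C)[CH2:7][C@@H:1](CC#N)[CH2:9]1`?

As drawn, from left to right, this step is a 1,3-dipolar cycloaddition of an azomethine imine to an alkene.

In the azomethine imine, N4 bears an acetyl group and the formal negative charge. Its neighbour N2 bears a methyl group and the formal positive charge, and a double bond joins N2 to the methylene end C7. In the alkene, a double bond joins C1 to C9. C1 bears a cyanomethyl group and one hydrogen, and C9 is a methylene end with two hydrogens.

Which bonds change between these atoms?

Two bonds form: C7-C1 and N4-C9. C7-N2 drops to a single bond, and C1-C9 drops to a single bond.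

What does the product hold that is new?

The product `CC(=O)[N:4]1[N:2](C)[CH2:7][C@@H:1](CC#N)[CH2:9]1` is a neutral five-membered ring, closed by the two new bonds, with no formal charge left on N4 or N2. C1 is now a stereocentre, and it bears the cyanomethyl group and one hydrogen between the ring methylenes C7 and C9.

Both barriers count from the separated molecules, at B3LYP-D3(BJ)/def2-SVP in the gas phase, with geometries and harmonic frequencies of that level; in this class two molecules meet at the saddle point.

At absolute zero the vibrations still hold energy, the zero-point energy; its change up to the saddle point corrects the electronic barrier.

This step's barrier is 5.5 kcal/mol in electronic energy and 7.0 kcal/mol with zero-point energy: a correction of +1.5 kcal/mol.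

Four in five of 101 counted steps of the class show a correction from +1.2 kcal/mol to +1.7 kcal/mol, median +1.5 kcal/mol; this step's correction lies inside that range.

An estimate for a further step of the class: its electronic barrier and 1.5 kcal/mol on top, give or take 0.3 kcal/mol; at least four counted steps in five bear that out.

Checked on this step itself: 7.0 kcal/mol from the rule, 7.0 kcal/mol from the calculation, a distance of 0.0 kcal/mol, inside the margin.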